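Student: In `C[N:5]([CH:3]=O)[C:7](=O)[NH2:6]>>C[N:5]=[C:7]=O.O=[CH:3][NH2:6]`, which bonds change, and what margin do I keep on the barrier of a step like this one?

Tutor: Start with the bonds to be made and broken: N6-C3 forms, while N5-C3 and C7-N6 break. The class of this step gathers steps that start from one molecule, drawn from a public data set and recomputed at one level, in each of which, as here, a carbon-nitrogen bond forms, two carbon-nitrogen bonds break and a carbon-nitrogen single bond becomes a double bond. In the steps of one class the same bonds change and the same ones share an atom; the members have at most 10 non-hydrogen atoms.

Now the molecule that carries these bonds. The reactant is a urea with one substituted nitrogen. C7 is its carbonyl carbon, joined to an oxygen by a double bond and to the two nitrogens N5 and N6 by single bonds. N6 is an amino nitrogen with two hydrogens. N5 is the substituted nitrogen: it bears a methyl group and a formyl group, whose carbon C3 carries one hydrogen and a doubly bonded oxygen. At the saddle point the reacting atoms C3, N5, C7 and N6 form a ring of four atoms. Two molecules result from the step. In methyl isocyanate, N5-C7 rises to a double bond, and C7 now bears two double bonds, one to N5 and one to its oxygen. In formamide, the new bond N6-C3 puts the amino nitrogen on the formyl carbon.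

Measured from the minimum at the reactant end of the path, the two barriers share one level, B3LYP-D3(BJ)/def2-SVP in the gas phase, which also gave geometries and harmonic frequencies; in this class one molecule passes through the saddle point. The zero-point energy is the vibrational energy left at absolute zero; the saddle point's share less the starting point's is added to the electronic barrier. This step's barrier is 56.0 kcal/mol in electronic energy and 54.4 kcal/mol with zero-point energy: a correction of -1.6 kcal/mol. 156 steps counted for the class: a median correction of -2.5 kcal/mol, four in five between -3.6 kcal/mol and -1.6 kcal/mol; this step's correction lies at the upper end of that range. With 2.5 kcal/mol taken off, the electronic barrier met the barrier with zero-point energy within 1.1 kcal/mol in at least four of five counted steps; the same serves for a further step of the class. Here: 56.0 kcal/mol less 2.5 kcal/mol leaves 53.5 kcal/mol, against 54.4 kcal/mol computed: 0.9 kcal/mol apart, inside the margin.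

How often such an estimate holds was counted on some computed cases of the class; for further cases it may hold less often.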